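Look at the reactant `CC1(N)[CH:6]2[N:9]=[N:5][C:4]12N` and read off what sits where. C4 carries an amino group and is bonded to N5, to C6 and to the saturated carbon that bears the methyl group and a second amino group. C6 carries a hydrogen and is bonded to N9, to C4 and to that same saturated carbon. N5 and N9 are joined by a double bond. So you have two small rings sharing one edge: a three-membered ring of carbons and a four-membered ring with the two nitrogens in it, and the shared edge is C4-C6.

What has to happen to reach `CC1(N)[CH:6]=[N:9][N:5]=[C:4]1N`? C4-C6 breaks. C4-N5 rises to a double bond, and so does C6-N9. N5-N9 drops to a single bond. Nothing new forms, and the two small rings merge into one ring of five atoms.

What would you expect from the drawing alone? The forecaster reasoned that the shared bond is already weak and that opening two small rings into a five-membered one should release much energy. It reasoned that the amino group on C4 would help the electrons to reorganise and would bring the barrier down. From a weak bond and a large driving force, the forecaster expected the transition state to come early along the stretching of the shared bond. The forecaster thought that the shift of the electrons would go hand in hand with the cleavage, so the path should have neither an intermediate nor a shoulder.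

Now walk along the path, with two conventions stated beforehand. For the energies, the level is B3LYP-D3(BJ)/def2-SVP in the gas phase and the energies are given in electronic energy, unless something else is named; a barrier is counted from the minimum at the reactant end of the path. For the bonds, the bond orders are of Wiberg's kind, in the IAO basis.

Where do you stand near the top of the profile? Keep your eye on the shared edge of the two rings: at 52% of the stretch of the path in which the bonds change the electronic energy at B3LYP-D3(BJ)/def2-SVP in the gas phase is 11.2 kcal/mol above the minimum at the reactant end of the path, with C4-C6 at 1.77 Å (bond order 0.54). And where exactly is the saddle point? The calculation finds that the transition state comes at 55% of the stretch of the path in which the bonds change. On its position: the blind forecast that the transition state would be early does not hold: judged by how far the bond changes have come, the transition state is central.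

How high is the climb? The calculation gives a barrier in electronic energy above the minimum at the reactant end of the path at B3LYP-D3(BJ)/def2-SVP in the gas phase that comes to 11.2 kcal/mol. With the second functional on the same geometries it gives a barrier in electronic energy above the minimum at the reactant end of the path at ωB97M-V/def2-TZVP//B3LYP-D3(BJ)/def2-SVP in the gas phase that comes to 13.4 kcal/mol. On the height: the blind forecast of 20.0 kcal/mol for the barrier in electronic energy above the minimum at the reactant end of the path at B3LYP-D3(BJ)/def2-SVP in the gas phase lies 8.8 kcal/mol over the calculated value.

Now go past the top and look again at the two carbons that used to share the edge. The calculation finds that at 79% of the stretch of the path in which the bonds change the electronic energy at B3LYP-D3(BJ)/def2-SVP in the gas phase is 8.1 kcal/mol above the minimum at the reactant end of the path, with C4-C6 at 1.88 Å (bond order 0.25).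

Is there any pause along the way? On the shape of the profile: the blind forecast that the path would run in one stage holds: the path has a single stage.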